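Read from the drawing, the reacting atoms of `COc1ccc(CC[S@@H+:9][SiH2-:5])cc1>>COc1ccc(CC[S:9][SiH3:5])cc1` are S9, which carries H9 and a formal positive charge, and Si5, which carries two further hydrogens and a formal negative charge. As drawn, from left to right, this step is a shift of a hydrogen from sulfur to silicon in the Lewis adduct of a silylene with a single thiol molecule, the second half of the insertion into the S-H bond, computed in the gas phase. On the left stands one molecule, `COc1ccc(CC[SH+:9][SiH2-:5])cc1`, neutral overall, with its two opposite formal charges on adjacent atoms. Beyond H9 and Si5, S9 bears a methylene group, the end of a two-carbon chain that leads to a benzene ring with a methoxy group para to the chain. S9 is drawn as a stereocentre on this side, with three different groups attached. On the right stands one molecule again, `COc1ccc(CC[S:9][SiH3:5])cc1`, a silyl sulfide with formal charges on neither S9 nor Si5. The new bond on the product side is Si5-H9, and the bond that is gone is S9-H9. H9 is the atom that changes its partner. As drawn, Si5 has three bonded neighbours in the reactant and four in the product, three of these four being hydrogens. S9 has three bonded neighbours in the reactant and two in the product, where its stereocentre mark is absent.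

Both reaction energies are taken between the reactant and the product, each at its lowest located minimum, the reactant side's energy being taken off the product side's; in this class one molecule becomes another; a single level serves throughout, B3LYP-D3(BJ)/def2-SVP in the gas phase, for geometries and harmonic frequencies too; ideal gases, 1 atm for each species, 298.15 K: so the free energies are defined; the entropy term is the step's change of entropy times minus the temperature, and entropy that is lost gives that term a plus sign. A correction of +1.5 kcal/mol leads from this step's reaction energy of -41.9 kcal/mol in electronic energy to -40.4 kcal/mol in free energy. +1.0 kcal/mol is the entropy term by itself: with the count of molecules unchanged, translation carries over and rotation nearly so; zero-point energy and thermal enthalpy make up the other +0.5 kcal/mol of the correction. For the 17,607 computed steps of whatever class in which one molecule becomes another, the largest with 26 non-hydrogen atoms, the middle one of the corrections is +0.1 kcal/mol; four in five stay between -1.6 kcal/mol and +3.1 kcal/mol; where no class is known, the rule by the count of molecules adds nothing to the electronic reaction energy; keep a margin of 3.0 kcal/mol. For the 141 steps counted in this class alone the correction has a median of +1.3 kcal/mol and spans +0.5 kcal/mol to +2.2 kcal/mol in four cases of five; the step told here stands inside that range. The class's rule gives a further step's reaction energy in free energy as its electronic reaction energy plus 1.3 kcal/mol, and its margin is 0.9 kcal/mol, the greatest distance from the median inside that range; at least four in five of the counted steps lie within it; the margins told here describe the correction's spread, not the reaction energy's accuracy; a class whose margin is over half of its median (0.9 kcal/mol on 1.3 kcal/mol) settles the correction's sign in four cases of five and leaves its size between +0.5 kcal/mol and +2.2 kcal/mol: the sign carries over, the amount does not. Here the rule by the count of molecules leaves -41.9 kcal/mol as it stands, and the calculation gives -40.4 kcal/mol: a gap of 1.5 kcal/mol, inside that rule's margin of 3.0 kcal/mol. The class's rule yields -41.9 kcal/mol plus 1.3 kcal/mol, that is -40.6 kcal/mol, and leaves 0.2 kcal/mol to the computed -40.4 kcal/mol: inside the class's margin of 0.9 kcal/mol; of the two the class's rule lands nearer.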